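Let us start from what is drawn. We have `C=CC[N+:2](=[CH2:6])[O-:8]`: N2 carries a formal positive charge, an allyl group, the oxide oxygen O8 with its negative charge, and a double bond to the methylene carbon C6. Its partner is `FC(F)(F)[CH:3]=[CH2:7]`, an alkene in which C3 bears the trifluoromethyl group and C7 is an unsubstituted methylene end. The product is `C=CC[N:2]1[CH2:6][C@H:3](C(F)(F)F)[CH2:7][O:8]1`, a five-membered ring holding N2, C6, C3, C7 and O8, with the allyl group still on nitrogen and the trifluoromethyl group on the ring carbon C3.

From these drawings we read the bookkeeping. C6-C3 forms and O8-C7 forms. C6-N2 drops to a single bond, and C3-C7 drops to a single bond. At the saddle point the reacting atoms form a ring of five atoms, and the approach is endo. The allyl double bond is the same on both sides of the arrow.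

The saddle point and the minima on both sides of it were optimised at B3LYP-D3(BJ)/def2-SVP; every other level we write up here is a single point on those geometries. Our questions are these. How high is the barrier at the geometry's own level? What does going to each of the other levels do to it? And what comes of the reaction energy at each?

We fix the convention once: what follows is electronic energy at B3LYP-D3(BJ)/def2-SVP in the gas phase wherever nothing else is named, with each barrier counted from the separated molecules.

We take the shifts one level after another. To begin, going from B3LYP-D3(BJ)/def2-SVP to B3LYP/6-31G(d)//B3LYP-D3(BJ)/def2-SVP, in electronic energy in the gas phase, raises the barrier, counted from the separated molecules, by 7.5 kcal/mol. Next, going from B3LYP-D3(BJ)/def2-SVP to M06-2X/def2-TZVP//B3LYP-D3(BJ)/def2-SVP, in electronic energy in the gas phase, raises the barrier, counted from the separated molecules, by 6.9 kcal/mol. Then, going from B3LYP-D3(BJ)/def2-SVP to ωB97X-D/def2-TZVP//B3LYP-D3(BJ)/def2-SVP, in electronic energy in the gas phase, raises the barrier, counted from the separated molecules, by 8.5 kcal/mol.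

Now the barriers themselves, in that order of levels: the barrier in electronic energy above the separated molecules in the gas phase, always with the saddle point and the minima on both sides as optimised at B3LYP-D3(BJ)/def2-SVP, comes to 1.2 kcal/mol at B3LYP-D3(BJ)/def2-SVP, 8.7 kcal/mol at B3LYP/6-31G(d), 8.1 kcal/mol at M06-2X/def2-TZVP and 9.7 kcal/mol at ωB97X-D/def2-TZVP.

That leaves the other side of the arrow. For ring formation the geometry's own level yields a -35.1 kcal/mol reaction energy in electronic energy between the separate, relaxed molecules of the two sides at B3LYP-D3(BJ)/def2-SVP in the gas phase. The single point beside it on our board has a -30.4 kcal/mol reaction energy in electronic energy between the separate, relaxed molecules of the two sides at B3LYP/6-31G(d)//B3LYP-D3(BJ)/def2-SVP in the gas phase. Below that we write a -37.0 kcal/mol reaction energy in electronic energy between the separate, relaxed molecules of the two sides at M06-2X/def2-TZVP//B3LYP-D3(BJ)/def2-SVP in the gas phase. The bottom line of the board is a -34.9 kcal/mol reaction energy in electronic energy between the separate, relaxed molecules of the two sides at ωB97X-D/def2-TZVP//B3LYP-D3(BJ)/def2-SVP in the gas phase.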